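The reactant `O=[CH:5][CH2:7][C@H:4]1C[NH:3]1` carries a three-membered ring made of N3, C4 and an unlabelled methylene carbon. N3 bears a hydrogen. C4 carries a side arm: the methylene C7, and on it the formyl carbon C5 with its oxygen. The product `O=[CH:5][NH:3]C[CH:4]=[CH2:7]` is an open chain in which the formyl group sits on nitrogen and C4 and C7 are the two ends of a terminal alkene.

Which bonds must change to get from one to the other? C5-N3 forms. C5-C7 breaks, and so does C4-N3, which opens the small ring. C7-C4 rises to a double bond. The reacting atoms N3, C4, C7 and C5 form a ring of four atoms at the transition state, and the formyl group passes across it from carbon to nitrogen.

What would one expect from the structures alone? The forecaster reasoned that the lone pair on N3 would reach for C5 before anything else happened. It reasoned that only then would the electrons of C5-C7 move into the region between C7 and C4, and that this growing alkene would push N3 off C4. C5-C7 was therefore expected to change before C4-N3, since the forecaster thought the ring bond could not part without that push. The motion should then fall into an attack stage and a fragmentation stage over a single saddle. The forecaster judged a four-atom cyclic arrangement awkward, and it expected the opening of the small ring and the nucleophilic nitrogen to take something off the cost. With all the changing bonds expected to be partly developed at the saddle, the transition state should be central.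

Two conventions come before the path itself. For the energies, what follows is electronic energy at B3LYP-D3(BJ)/def2-SVP in the gas phase wherever nothing else is named, with each barrier counted from the minimum at the reactant end of the path. For the bonds, by bond order is meant the Wiberg bond order in the IAO basis.

Where do the atoms stand at the reactant end of the stretch? The thing to look at is the distance between the nitrogen and the formyl carbon, beside the two bonds that are to go: 1% into the stretch of the path in which the bonds change, the electronic energy at B3LYP-D3(BJ)/def2-SVP in the gas phase stands at 10.4 kcal/mol above the minimum at the reactant end of the path; C5-N3 is 2.17 Å long (bond order 0.13), C5-C7 is 1.56 Å long (0.94), C4-N3 is 1.48 Å long (0.95).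

How high is the top of the path? The calculation finds a barrier of 47.2 kcal/mol in electronic energy above the minimum at the reactant end of the path at B3LYP-D3(BJ)/def2-SVP in the gas phase. On the same geometries, the second method yields a barrier of 50.1 kcal/mol in electronic energy above the minimum at the reactant end of the path at ωB97M-V/def2-TZVP//B3LYP-D3(BJ)/def2-SVP in the gas phase. On the height, the blind forecast of 38.0 kcal/mol for the barrier in electronic energy above the minimum at the reactant end of the path at B3LYP-D3(BJ)/def2-SVP in the gas phase came out 9.2 kcal/mol too low.

Where along the stretch does that top lie? The transition state lies at 39% of the stretch of the path in which the bonds change. The blind forecast that the transition state would be central holds: judged by how far the bond changes have come, the transition state is central.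

What do the four ring atoms look like there? Each of the three bonds has to be read at the saddle itself: 39% into the stretch of the path in which the bonds change, the electronic energy at B3LYP-D3(BJ)/def2-SVP in the gas phase stands at 47.2 kcal/mol above the minimum at the reactant end of the path; C5-N3 is 1.59 Å long (bond order 0.76), C5-C7 is 1.83 Å long (0.60), C4-N3 is 1.80 Å long (0.53). Between the formyl carbon's old and new partners, at the transition state, C5-C7 is less advanced than C5-N3.

Do the bonds change one after another? The markers are these: C5-N3 is half changed at 31% of the stretch of the path in which the bonds change, C4-N3 is half changed at 40% of that stretch, and C5-C7 is half changed at 44% of that stretch. Now the sequence of the two breaking bonds: the blind forecast that C5-C7 would change before C4-N3 along the path stays open: the calculation does not settle it.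

Does the path divide into parts? The forecast that the path would run in two stages does not hold: the path runs in one stage.

What remains is the product end, where the formyl group belongs to nitrogen and the chain is open: 99% into the stretch of the path in which the bonds change, the electronic energy at B3LYP-D3(BJ)/def2-SVP in the gas phase stands at 5.4 kcal/mol below the minimum at the reactant end of the path; C5-N3 is 1.43 Å long (bond order 1.04), C5-C7 is 2.84 Å long (0.01), C4-N3 is 2.43 Å long (0.01).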